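Let me lay the step out. `FC(F)(F)/[CH:7]=[CH:9]/[CH:5]=[CH2:6].C[C:8](C)=[CH:4][N+](=O)[O-]>>C[C:8]1(C)[C@@H:7](C(F)(F)F)[CH:9]=[CH:5][CH2:6][C@H:4]1[N+](=O)[O-]`

I begin with the bonds. C6-C4 forms. C7-C8 forms. That makes two new bonds, and no bond breaks as drawn. The other bonds have to shift as well. C4-C8 drops to a single bond. C6-C5 drops to a single bond, and C9-C7 does the same. C5-C9 rises to a double bond. The product ring has six atoms. The nitro group stands on C4, the two methyl groups stand on C8, and the trifluoromethyl group stands on C7. The transition state is endo, with the nitro group as the reference.

The step drawn here, read from left to right, is a Diels-Alder reaction.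

Now I want one number, and I see that I must first pin down what it means. How high is the barrier? In which kind of energy? Counted from where? I fix a convention and commit to it. Energies are given in electronic energy at ωB97M-V/def2-TZVP//B3LYP-D3(BJ)/def2-SVP in the gas phase and a barrier is counted from the separated molecules, unless something else is named.

I start from the bare electronic energy, where the calculation gives a 22.8 kcal/mol barrier above the separated molecules, in electronic energy at ωB97M-V/def2-TZVP//B3LYP-D3(BJ)/def2-SVP in the gas phase. Next comes a 24.8 kcal/mol barrier above the separated molecules, in electronic energy with zero-point energy at ωB97M-V/def2-TZVP//B3LYP-D3(BJ)/def2-SVP in the gas phase. I take the next kind along and write down a 23.8 kcal/mol barrier above the separated molecules, in enthalpy at ωB97M-V/def2-TZVP//B3LYP-D3(BJ)/def2-SVP in the gas phase. My next entry is a 39.7 kcal/mol barrier above the separated molecules, in free energy (harmonic, 1 atm) at ωB97M-V/def2-TZVP//B3LYP-D3(BJ)/def2-SVP in the gas phase.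

The low modes are the next thing to settle. The treatment after Grimme gives each vibration an entropy between that of a harmonic oscillator and that of a free rotor, closer to the rotor the softer the vibration, while zero-point energy and enthalpy stay harmonic. With that treatment I have a 39.9 kcal/mol barrier above the separated molecules, in free energy (low modes after Grimme, 1 atm) at ωB97M-V/def2-TZVP//B3LYP-D3(BJ)/def2-SVP in the gas phase. I keep it, change the standard state, and arrive at a 38.0 kcal/mol barrier above the separated molecules, in free energy (low modes after Grimme, 1 M) at ωB97M-V/def2-TZVP//B3LYP-D3(BJ)/def2-SVP in the gas phase.

One question remains open: the starting point. Up to here I have counted from the separated molecules. The two partners also form a complex, and that gives me a second zero. From it I note a 26.6 kcal/mol barrier above the complex of the two partners, in electronic energy at ωB97M-V/def2-TZVP//B3LYP-D3(BJ)/def2-SVP in the gas phase. At the end of my line of kinds, the same zero carries a 30.5 kcal/mol barrier above the complex of the two partners, in free energy (low modes after Grimme, 1 M) at ωB97M-V/def2-TZVP//B3LYP-D3(BJ)/def2-SVP in the gas phase.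

How far apart do the two zeros lie? Counted from the complex of the two partners the barrier in electronic energy at B3LYP-D3(BJ)/def2-SVP in the gas phase is 6.6 kcal/mol higher than counted from the separated molecules. Keep basis-set superposition in mind: with a double-zeta basis, partners that sit close use each other's basis functions, so the complex and the saddle point both come out a few kcal/mol too low relative to the separated molecules.

Now I look at where the step leads. The step has a reaction energy of -41.4 kcal/mol between the minima at the two ends of the path, in electronic energy at ωB97M-V/def2-TZVP//B3LYP-D3(BJ)/def2-SVP in the gas phase. The calculation also has a reaction energy of -37.2 kcal/mol between the minima at the two ends of the path, in electronic energy at B3LYP-D3(BJ)/def2-SVP in the gas phase.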